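I start with the two drawings. The diene is `Cl[C:6]([CH:4]=[CH2:5])=[CH2:8]`. Chlorine sits on C6, an inner carbon of the four-carbon chain. C5 and C8 are its two methylene ends. The other partner is `O=C1C=C(F)C(=O)[CH:1]=[CH:9]1`, a six-membered ring with two carbonyl groups. C1 and C9 are joined by a double bond, and each of them is next to one carbonyl carbon. The fluorine sits on the other double bond of that ring, away from the reacting atoms.

Now the bonds. C5-C9 forms. C8-C1 forms. C4-C6 rises to a double bond. C5-C4 drops to a single bond, C6-C8 drops to a single bond, and C9-C1 drops to a single bond. The product is `O=C1C(F)=CC(=O)[C@@H]2CC=C(Cl)C[C@H]12`. At the transition state the reacting atoms form a ring of six atoms, and the shape is endo.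

How high is the barrier? And from where do I count it? I fix the convention before any number: the level is ωB97M-V/def2-TZVP//B3LYP-D3(BJ)/def2-SVP in the gas phase and the energies are given in electronic energy, unless something else is named; a barrier is counted from the separated molecules.

For the climb from the two free partners the calculation gives a barrier of 13.4 kcal/mol in electronic energy above the separated molecules at ωB97M-V/def2-TZVP//B3LYP-D3(BJ)/def2-SVP in the gas phase.

Is there a second starting point for the same saddle point? There is, and from it I get a barrier of 16.6 kcal/mol in electronic energy above the complex of the two partners at ωB97M-V/def2-TZVP//B3LYP-D3(BJ)/def2-SVP in the gas phase.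

How far apart are the two zeros at the geometry's own level? Here counted from the complex of the two partners the barrier in electronic energy at B3LYP-D3(BJ)/def2-SVP in the gas phase is 5.5 kcal/mol higher than counted from the separated molecules. The depth of the complex is no sharp number here: in a double-zeta basis close partners borrow each other's basis functions, and that lowers both the complex and the transition state by a few kcal/mol against the separated molecules.

Next question: what do other levels make of the same geometries? Set side by side, on the geometries optimised at B3LYP-D3(BJ)/def2-SVP, the saddle point's and those of the minima on both sides, the barrier in electronic energy above the separated molecules in the gas phase comes to 6.4 kcal/mol at B3LYP-D3(BJ)/def2-SVP, 6.2 kcal/mol at B3LYP-D3(BJ)/6-31G(d), 10.4 kcal/mol at B3LYP-D3(BJ)/def2-TZVP, 12.7 kcal/mol at ωB97X-D/6-311+G(d,p) and 13.4 kcal/mol at ωB97M-V/def2-TZVP.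

I take the shifts one at a time. In the calculation, going from B3LYP-D3(BJ)/def2-SVP to B3LYP-D3(BJ)/6-31G(d)//B3LYP-D3(BJ)/def2-SVP, in electronic energy in the gas phase, moves the barrier, counted from the separated molecules, by 0.2 kcal/mol, which counts as about the same. Next, going from B3LYP-D3(BJ)/def2-SVP to B3LYP-D3(BJ)/def2-TZVP//B3LYP-D3(BJ)/def2-SVP, in electronic energy in the gas phase, raises the barrier, counted from the separated molecules, by 4.0 kcal/mol. Then going from B3LYP-D3(BJ)/def2-SVP to ωB97X-D/6-311+G(d,p)//B3LYP-D3(BJ)/def2-SVP, in electronic energy in the gas phase, raises the barrier, counted from the separated molecules, by 6.2 kcal/mol.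

The medium is left. For acetonitrile, going from the gas phase to the SMD (solvation model based on density) continuum model of acetonitrile at B3LYP-D3(BJ)/def2-SVP, in electronic energy, lowers the barrier, counted from the separated molecules, by 1.2 kcal/mol. For toluene, going from the gas phase to the SMD (solvation model based on density) continuum model of toluene at B3LYP-D3(BJ)/def2-SVP, in electronic energy, moves the barrier, counted from the separated molecules, by 0.1 kcal/mol, which counts as about the same.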